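The forecaster's first thought begins from what we now draw on the board: `O=C(Nc1cccc(c1)CNCc1ccc(cc1)C)NC[C:8]#[CH:2].c1cc([N:4]=[N+:7]=[N-:6])ccc1OC>>COc1ccc(cc1)-[n:4]1[n:7][n:6][cH:2][c:8]1CNC(=O)Nc1cccc(CNCc2ccc(C)cc2)c1`. The forecaster was given the drawings, the changing bonds, the method and what was asked, but no number. As drawn, the step is a cycloaddition of an azide to a terminal alkyne that gives the 1,5-triazole.

Let us read the drawing before anything else. The alkyne stands at the tip of a propargyl arm on the urea of the substrate, and the azide carries an anisyl ring on N4. Two bonds form: C2-N6 joins the terminal alkyne carbon to the end nitrogen of the azide, and C8-N4 joins the inner alkyne carbon to the nitrogen that bears the ring. The product carries a five-membered triazole ring.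

The forecaster reasoned that a single thermal step with no catalyst would close this ring. It reasoned that the alkyne would get no strong polar help, since the methylene group would insulate it from the urea. The forecaster judged that the methoxy group should change the barrier only modestly. It reasoned that the main cost would be bending the azide and the alkyne out of their linear shapes. It expected a small extra cost because this ring closure would put the aryl group next to the substituted carbon.

For the transition state, the forecaster reasoned that the open terminal carbon C2 would offer N6 an easy approach, and it expected C2-N6 to be the shorter forming bond. It reasoned that C8-N4 would join two substituted centres, and it expected that bond to be the longer one. The forecaster argued that the aryl group and the arm on C8 would hinder each other there.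

Let us turn to the calculation. OrbMol v2 (a neural network potential) supplied both geometries and energies. The potential was trained to match ωB97M-V/def2-TZVPD. A small network taught on like steps at the potential's target DFT level corrected geometries and energies alike. Barriers count from the two partners' complex, in gas-phase electronic energy.

How high is the climb? The computation shows an activation barrier of 24.3 kcal/mol. The blind forecast of 23.5 kcal/mol for the barrier turned out 0.8 kcal/mol too low. Only one starting conformer and arrangement of the partners was followed.

For the step as a whole we note a reaction energy of -66.1 kcal/mol from one end of the path to the other. In the product the two new bonds show C2-N6 at 1.36 Å at the path's product end and C8-N4 measuring 1.36 Å at the product end of the path.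

Now the saddle point itself. GFN2-xTB supplied both the charges and the Wiberg bond orders. The alkyne carbons there have a bond order of 2.57 for C2-C8 at the saddle. Along the azide chain we see a bond order of 1.45 for N4-N7 and a bond order of 2.05 for N7-N6. The forming bonds carry a bond order of 0.30 for C2-N6 and a bond order of 0.22 for C8-N4.

What about their lengths? On the board we write C2-N6 measuring 2.08 Å in the transition state. The forecast of 2.05 Å for C2-N6 lay 0.03 Å too short. Next comes C8-N4 measuring 2.19 Å in the transition state. The guess of 2.22 Å for C8-N4 was 0.03 Å too long.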